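Groups at the reacting atoms, read off `C[C:2](/[CH:7]=[C:3](/c1ccoc1)[CH:4]=[CH2:5])=[C:9]=O>>C[C:2]1=[CH:7][C:3](c2ccoc2)=[CH:4][CH2:5][C:9]1=O`: C9 is the ketene carbon, carrying the oxygen and double-bonded to C2; C2 bears a methyl group and C7; C5 is a bare methylene end on C4; C3, along the chain between them, carries a furyl group.

The step drawn here, read from left to right, is a six-electron ring closure of a dienylketene to a cyclohexa-2,4-dienone.

In `[CH2:5]=[CH:4]/[C:3](=[CH:7]\[C:2](C)=[C:9]=O)c1ccoc1` the chain runs C2, C7, C3, C4, C5, with one hydrogen each on C7 and C4. C7-C3 and C4-C5 are drawn as double bonds, C2-C7 and C3-C4 as single bonds. The ring closes at C9-C5, a new bond joining the ketene carbon to the methylene end. C9-C2 drops to a single bond, as do C7-C3 and C4-C5. C2-C7 rises to a double bond, and C3-C4 rises to a double bond. In `C[C:2]1=[CH:7][C:3](c2ccoc2)=[CH:4][CH2:5][C:9]1=O` the new six-membered ring holds C2, C7, C3, C4, C5 and C9, with C9 now a ring ketone carbon and C5 a ring methylene.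

Barriers from the minimum at the reactant end of the path, in electronic energy, in the gas phase, on geometries optimised at B3LYP-D3(BJ)/def2-SVP. +1.0 kcal/mol: by so much this step's barrier moves from B3LYP-D3(BJ)/def2-SVP, 6.5 kcal/mol, to B3LYP-D3(BJ)/def2-TZVP, 7.5 kcal/mol. The class's own record, 62 steps computed alike: a median move of +1.0 kcal/mol, eight of ten from +0.8 kcal/mol to +1.2 kcal/mol: this step lies inside that span. For a next step computed alike expect the barrier at B3LYP-D3(BJ)/def2-TZVP within 0.2 kcal/mol of its barrier at B3LYP-D3(BJ)/def2-SVP plus the class's median: the sum lay that near in eight of ten or more of the steps counted. If nothing is added, this step's barrier at B3LYP-D3(BJ)/def2-SVP is 1.0 kcal/mol off the one at B3LYP-D3(BJ)/def2-TZVP; once the median is added the distance is 0.0 kcal/mol (the sum: 7.5 kcal/mol): within the allowance. This step does not belong to the 62 steps counted.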